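`COC(=O)c1ccc([C:3]#[N+:1][CH-:2][C:8](C)=[CH2:5])cc1>>COC(=O)c1ccc([C:3]2=[N:1][CH:2]=[C:8](C)[CH2:5]2)cc1`

`CC[C:3]#[N+:1][CH-:2][C:8](C)=[CH2:5]>>CC[C:3]1=[N:1][CH:2]=[C:8](C)[CH2:5]1`

The pair shown is made of two reactions of a single class: from left to right as drawn, a 1,5-electrocyclisation of a C-vinyl nitrile ylide each time.

One group is swapped between the two drawings: the 4-(methoxycarbonyl)phenyl member carries a 4-(methoxycarbonyl)phenyl group on C3, and the ethyl member carries an ethyl group there. On the left-hand side of each reaction stands an open chain. C3 is triple-bonded to N1, N1 carries the positive charge, and C2 next to it carries the negative charge and one hydrogen. C2 is joined to C8, which bears a methyl group and a double bond to the methylene end C5. On the right-hand side of each stands a neutral five-membered ring made of C3, N1, C2, C8 and C5.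

The new bond is C3-C5, a single bond that closes the ring. No bond breaks outright. C3-N1, triple on the left, is a double bond on the right. C2-C8 rises to a double bond. C8-C5 drops to a single bond. The two formal charges are gone.

The swapped group stands on C3 on both sides, so it sits directly on an atom whose bonds change. In the 4-(methoxycarbonyl)phenyl member a benzene ring is bonded to C3, and the ester group stands on the opposite ring carbon, further off from the atoms whose bonds change. In the ethyl member a methylene carbon is bonded to C3, and a methyl carbon ends the chain.

The reaction energies compared are electronic ones, for the gas phase; at neither level is a structure relaxed again: reactants and products stand as optimised at B3LYP-D3(BJ)/def2-SVP; one definition serves both members: right-hand side less left-hand side, taken between the reactant and the product, each at its lowest located minimum; two reaction energies within 1.0 kcal/mol of each other are too close to call; otherwise the more negative one is named as the lower.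

At B3LYP-D3(BJ)/def2-SVP, -43.3 kcal/mol is computed as the reaction energy of the 4-(methoxycarbonyl)phenyl member, -41.4 kcal/mol as that of the ethyl member: a difference of 1.9 kcal/mol, and the 4-(methoxycarbonyl)phenyl member lies lower.

The 4-(methoxycarbonyl)phenyl member has a reaction energy of -41.4 kcal/mol at B3LYP-D3(BJ)/def2-TZVP, the ethyl member one of -39.7 kcal/mol; the difference comes to 1.7 kcal/mol, and the lower value belongs to the 4-(methoxycarbonyl)phenyl member.

Run the ethyl member's reaction forwards and the 4-(methoxycarbonyl)phenyl member's backwards, on paper: the energy of that exchange is the ethyl member's reaction energy less the 4-(methoxycarbonyl)phenyl member's.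

The shifts from B3LYP-D3(BJ)/def2-SVP to B3LYP-D3(BJ)/def2-TZVP are +1.9 kcal/mol (the 4-(methoxycarbonyl)phenyl member) and +1.7 kcal/mol (the ethyl member); with its sign, the difference is +1.9 kcal/mol before and +1.7 kcal/mol after the change, 0.2 kcal/mol apart.

The count for this class covers 112 pairs built from 98 reactions: by size, reaction energies shift by 1.3 kcal/mol in the median and differences change by 0.3 kcal/mol; eight in ten differences change by no more than 0.6 kcal/mol; of 81 pairs with a lower member at B3LYP-D3(BJ)/def2-SVP, that member is still the lower at B3LYP-D3(BJ)/def2-TZVP in 79, the other one in none, and the call is too close in 2; this pair was itself counted.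

In the case of one more pair from this class, no correction is applied: the difference at B3LYP-D3(BJ)/def2-SVP is taken over at B3LYP-D3(BJ)/def2-TZVP, and eight times out of ten that misses by 0.6 kcal/mol or less; the ranking is kept in 79 of 81 ranked pairs; single reaction energies are shifted at least twice as much, 1.3 kcal/mol against 0.3 kcal/mol in the median; the counts compare one setting with the other and give no verdict on either level.

The rule, applied to this pair, misses by 0.2 kcal/mol, within the 0.6 kcal/mol allowed; and the 4-(methoxycarbonyl)phenyl member keeps the lower reaction energy from B3LYP-D3(BJ)/def2-SVP to B3LYP-D3(BJ)/def2-TZVP.

How often such an estimate holds was counted on some computed cases of the class; for further cases it may hold less often.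

B3LYP-D3(BJ)/def2-TZVP puts the reaction energies too high: on the same geometries ωB97M-V/def2-TZVP gives -51.0 kcal/mol for the 4-(methoxycarbonyl)phenyl member and -49.9 kcal/mol for the ethyl member.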